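What the forecaster could see in this case was limited: the two structures, the bonds that change, the level, the medium and what was asked. It saw no energy, no distance and no charge from the calculation, so whatever it concluded came from the drawings alone. The step as drawn is `COC(=O)C[N+:2](=[CH2:9])[O-:8].Fc1ccccc1[C:6]#[CH:4]>>COC(=O)C[N:2]1[CH2:9][CH:4]=[C:6](c2ccccc2F)[O:8]1`. As drawn, from left to right, this step is a 1,3-dipolar cycloaddition of a nitrone to an alkyne. Partner A is `[CH2:9]=[N+:2]([O-:8])CC(=O)OC`, which bears N2, O8 and C9, and partner B is `[CH:4]#[C:6]c1ccccc1F`, which bears C4 and C6.

The drawing can be read directly. In partner A, C9 is a methylene end doubly bonded to N2, which carries the formal positive charge, while O8 carries the formal negative charge. N2 also bears a methylene group that links it to the ester group. In partner B, the triple bond runs between C4, the terminal carbon with its hydrogen, and C6, which bears the fluorinated aryl ring. Two bonds form, C9-C4 and O8-C6. C9-N2 drops to a single bond. C4-C6 is drawn as a triple bond in partner B and as a double bond in the product. The product is a ring of five atoms: O8, N2, C9, C4 and C6.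

From these structures the forecaster reasoned toward three things. It expected C9-C4 to be the shorter of the two distances at the transition state and O8-C6 to trail it. It thought that the orbital interaction would be stronger at the carbon terminus, and it argued that the aryl ring would let C6 wait. The forecaster reasoned that the triple bond should cost energy because its linear geometry would have to bend and the bond would be stiff. It assumed that part of the entropy loss would already be paid in the complex of the two partners. The forecaster expected both forming bonds to be still long and the alkyne to be only slightly distorted, so the transition state should lie early on the path.

The calculation can now take these questions one at a time, beginning with geometry. The saddle point has a single imaginary frequency of 396i cm-1, and the reacting atoms form a ring of five atoms there. The path has a single stage. The optimised structure has a C9-C4 distance of 2.18 Å at the transition state; the forecast of 2.20 Å for C9-C4 was 0.02 Å too long, which counts as a hit. On the carbon-oxygen side, the same structure has an O8-C6 distance of 2.25 Å. The forecast of 2.50 Å for O8-C6 was 0.25 Å too long. For scale, the path ends with a C9-C4 distance of 1.51 Å at the product end of the path and an O8-C6 distance of 1.38 Å.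

Distances alone leave open how much bonding is present, and for that a further measure is needed: by bond order is meant the Wiberg bond order in the IAO basis, by charge the IAO charge, at B3LYP-D3(BJ)/def2-SVP. The saddle point has C9-C4 with a bond order of 0.34 at the transition state and O8-C6 with a bond order of 0.25. The bonds of the original framework stand at C9-N2 with a bond order of 1.40, C4-C6 with a bond order of 2.46 and N2-O8 with a bond order of 1.25. Expressed as progress, C9-C4 stands at 33% of its change in bond order, and O8-C6 stands at 24% of its change in bond order. On average the two forming bonds stand at 29% of their change in bond order. As for the position of the saddle point along the path, the blind forecast that the transition state would be early holds: the transition state is early.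

The electronic side of the step comes next. Partner A offers the HOMO of partner A at -6.1 eV at B3LYP-D3(BJ)/def2-SVP and the LUMO of partner A at -0.7 eV at B3LYP-D3(BJ)/def2-SVP. Partner B offers the HOMO of partner B at -6.7 eV at B3LYP-D3(BJ)/def2-SVP and the LUMO of partner B at -1.3 eV at B3LYP-D3(BJ)/def2-SVP. Between the two partners, the gap from the HOMO of partner A to the LUMO of partner B at B3LYP-D3(BJ)/def2-SVP, 4.8 eV, is smaller than the gap from the HOMO of partner B to the LUMO of partner A at B3LYP-D3(BJ)/def2-SVP, 5.9 eV. Across the reacting atoms, C9 carries a charge of -0.26 e on C9 at the reactant end of the path and a charge of -0.19 e on C9 at the transition state, and O8 carries a charge of -0.51 e on O8 at the reactant end of the path and a charge of -0.45 e on O8 at the transition state. On the alkyne, C4 carries a charge of -0.21 e on C4 at the reactant end of the path and a charge of -0.24 e on C4 at the transition state, and C6 carries a charge of -0.03 e on C6 at the reactant end of the path and a charge of 0.00 e on C6 at the transition state. Counted over whole molecules, partner A has given up 0.03 e of charge at the transition state, and partner B has taken up 0.03 e of charge at the transition state.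

That leaves the energies, and a convention is needed for them: here the level is ωB97M-V/def2-TZVP//B3LYP-D3(BJ)/def2-SVP in the gas phase, energies are told in free energy (low modes after Grimme, 1 M) and a barrier is measured from the complex of the two partners, save where something else is named. The step as a whole comes with a reaction energy that comes to -43.6 kcal/mol between the minima at the two ends of the path, in free energy (low modes after Grimme, 1 M) at ωB97M-V/def2-TZVP//B3LYP-D3(BJ)/def2-SVP in the gas phase. For the saddle point itself, keeping the structures of the saddle point and of the minima on both sides as B3LYP-D3(BJ)/def2-SVP gave them, the barrier in free energy (low modes after Grimme, 1 M) above the complex of the two partners in the gas phase is 15.0 kcal/mol at B3LYP-D3(BJ)/def2-SVP, 18.7 kcal/mol at M06-2X/def2-TZVP, 13.4 kcal/mol at PBE0-D3(BJ)/def2-SVP, 19.2 kcal/mol at ωB97X-D/6-311+G(d,p) and 17.8 kcal/mol at ωB97M-V/def2-TZVP. The blind forecast of 19.0 kcal/mol for the barrier in free energy (low modes after Grimme, 1 M) above the complex of the two partners at ωB97M-V/def2-TZVP//B3LYP-D3(BJ)/def2-SVP in the gas phase was 1.2 kcal/mol too high, which counts as a hit.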